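In `C1CO[B:6]([CH2:5][CH:3]=[CH2:7])O1`, boron B6 sits in a five-membered ring, bonded to two ring oxygens, and carries an allyl chain through the methylene carbon C5; C5 is attached to C3, and C3 is double-bonded to the terminal methylene carbon C7. In `CC[CH:9]=[O:8]`, the carbonyl carbon C9 bears a hydrogen and an ethyl group and is double-bonded to O8. The product as drawn is `CC[C@H:9]([CH2:7][CH:3]=[CH2:5])[O:8][B:6]1OCCO1`. As drawn, from left to right, this step is an allylboration of an aldehyde. Two bonds form: C7-C9 joins the terminal carbon of the allyl chain to the carbonyl carbon, and B6-O8 joins boron to the carbonyl oxygen. One bond breaks: C5-B6, which detaches the chain from boron. Within the chain, C7-C3 drops to a single bond and C3-C5 rises to a double bond. O8-C9 drops to a single bond. At the saddle point the reacting atoms B6, O8, C9, C7, C3 and C5 form a ring of six atoms, with a boat shape. In the product, C9 is a stereocentre with the configuration drawn and bears O8, the ethyl group, a hydrogen and C7; C5 is now a terminal methylene carbon, and B6 bears three oxygens. Both barriers count from the separated molecules, at B3LYP-D3(BJ)/def2-SVP, with geometries and harmonic frequencies of that level, as ideal gases at 298.15 K and 1 atm each; in this class two molecules meet at the saddle point. To reach a free energy of activation the electronic barrier is corrected for zero-point energy, for thermal enthalpy and, through minus the temperature times its change, for entropy. This step's barrier: 6.6 kcal/mol in electronic energy, 24.5 kcal/mol in free energy; the correction is +17.9 kcal/mol. Two molecules become one unit at the saddle point, so free motion turns into vibration: the entropy term alone comes to +17.0 kcal/mol. 56 steps of the class are counted: their median correction is +17.2 kcal/mol, and four of five run from +16.3 kcal/mol to +18.2 kcal/mol; this step's correction lies inside that range. To estimate a further step of this class, add 17.2 kcal/mol to its electronic barrier and expect to be within 1.0 kcal/mol, as for at least four in five counted steps. Here: 23.8 kcal/mol by the sum, 24.5 kcal/mol by the calculation: 0.7 kcal/mol apart, inside the margin.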